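The bonds to be made and broken are read from the labels of `C/[N+:3]([CH2-:1])=[CH:4]/C#N.CS[C:5]#[CH:6]>>CS[C:5]1=[CH:6][C@H:4](C#N)[N:3](C)[CH2:1]1`. The step drawn here, read from left to right, is a 1,3-dipolar cycloaddition of an azomethine ylide to an alkyne. Two bonds have to be made, C4-C6 and C1-C5, both between carbon atoms, and no bond has to be broken outright. The ylide `C/[N+:3]([CH2-:1])=[CH:4]/C#N` is built on a chain of three heavy atoms: C1, N3 and C4. C1 is a methylene end that carries the formal negative charge and two hydrogens. N3 carries the formal positive charge and a methyl group, and it is joined to C1 by a single bond and to C4 by a double bond. C4 bears one hydrogen and a cyano group. The molecule as a whole is neutral. The alkyne `CS[C:5]#[CH:6]` is terminal: C6 bears one hydrogen, and C5 bears a methylthio group through its sulfur atom. The partners join end to end: C1 of the ylide bonds to C5, the alkyne carbon that carries sulfur, and C4 bonds to C6, the alkyne carbon that carries hydrogen. C6-C5 drops from a triple bond to a double bond. The carbon-nitrogen double bond of the ylide appears as a single bond in the product. What is new in `CS[C:5]1=[CH:6][C@H:4](C#N)[N:3](C)[CH2:1]1` is a ring of five atoms, closed by C4-C6 and C1-C5, with no formal charge on any atom. C4 is now a stereocentre, bearing hydrogen, the cyano group, N3 and C6. On geometries from B3LYP-D3(BJ)/def2-SVP throughout: electronic energies in the gas phase, with barriers from the complex of the two partners. From the separated molecules this step's barrier at M06-2X/def2-TZVP reads 1.1 kcal/mol; they first bind to a complex 5.9 kcal/mol below them, and from that complex the barriers here are counted. Between M06-2X/def2-TZVP and ωB97M-V/def2-TZVP this step's barrier moves by -1.1 kcal/mol: from 7.0 kcal/mol to 5.9 kcal/mol. Among the 137 steps of its class computed alike the median move is -0.5 kcal/mol; between -0.9 kcal/mol and -0.2 kcal/mol lie eight of ten: this step lies under the lower end of that span. What to allow for on a next step of this class computed alike: 0.4 kcal/mol around the barrier at M06-2X/def2-TZVP with the class's median added, as in eight of ten or more of these steps. For this step the sum did not come within the allowance: 6.5 kcal/mol, 0.6 kcal/mol from its barrier at ωB97M-V/def2-TZVP; with nothing added the two barriers lie 1.1 kcal/mol apart; this step is one of the 137 steps counted.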